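For the step `C[C@H](OC(F)(F)F)[CH:5]=[O+:2][BH3-:6]>>C[C@H](OC(F)(F)F)[CH2:5][O:2][BH2:6]`, how high is the barrier, and how does that number move with the kind of energy and the level of theory?

C5 carries one hydrogen and is drawn doubly bonded to O2, which bears a formal positive charge. O2 in turn holds B6, a boron with a formal negative charge and three hydrogens, one of them H6. Next to C5 stands a carbon with a methyl group, a hydrogen and an oxygen that bears the trifluoromethyl group. Across the arrow, the C5-H6 bond forms, the B6-H6 bond breaks and C5-O2 drops to a single bond. The formal charges on O2 and B6 are gone in the product. The step drawn here, read from left to right, is a hydride shift from boron to carbon in the Lewis adduct of a borane and a carbonyl compound.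

The forecaster reasoned that the shift should be facile because the boron would already be held next to C5 and the hydride would travel only a short distance. The forecaster argued that C5 in the adduct should be strongly electrophilic. The forecaster thought that the trifluoromethyl group on the neighbouring ether oxygen should pull density from C5 and make it a better hydride acceptor. One would therefore expect the substituents to make the barrier lower rather than higher. The forecaster expected the overall step to run strongly downhill because a strong oxygen-boron bond should form and the charge separation of the adduct should vanish. It argued that oxygen lone pair donation into the empty boron orbital should add further stabilization.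

Now for the energies: what follows is electronic energy at ωB97M-V/def2-TZVP on geometries from B3LYP-D3(BJ)/def2-SVP in the gas phase wherever nothing else is named, with each barrier counted from the reactant at its lowest located minimum. The calculation gives a barrier of 13.3 kcal/mol in electronic energy above the reactant at its lowest located minimum at ωB97M-V/def2-TZVP//B3LYP-D3(BJ)/def2-SVP in the gas phase for this saddle point. The blind forecast of 9.0 kcal/mol for the barrier in electronic energy above the reactant at its lowest located minimum at ωB97M-V/def2-TZVP//B3LYP-D3(BJ)/def2-SVP in the gas phase was 4.3 kcal/mol too low.

The question now turns to the kind of energy, starting from this electronic barrier. Zero-point energy comes next, with a barrier of 12.3 kcal/mol in electronic energy with zero-point energy above the reactant at its lowest located minimum at ωB97M-V/def2-TZVP//B3LYP-D3(BJ)/def2-SVP in the gas phase. The enthalpy of activation is the difference in enthalpy between the saddle point and the reactant, with zero-point and thermal vibrational energy counted in both. For enthalpy the climb comes out as a barrier of 12.1 kcal/mol in enthalpy above the reactant at its lowest located minimum at ωB97M-V/def2-TZVP//B3LYP-D3(BJ)/def2-SVP in the gas phase. Going from electronic energy to enthalpy at B3LYP-D3(BJ)/def2-SVP in the gas phase lowers the barrier, counted from the reactant at its lowest located minimum, by 1.2 kcal/mol. The harmonic free energy stands at a barrier of 12.2 kcal/mol in free energy (harmonic, 1 atm) above the reactant at its lowest located minimum at ωB97M-V/def2-TZVP//B3LYP-D3(BJ)/def2-SVP in the gas phase. Going from electronic energy to free energy (harmonic, 1 atm) at B3LYP-D3(BJ)/def2-SVP in the gas phase lowers the barrier, counted from the reactant at its lowest located minimum, by 1.1 kcal/mol. The treatment of the low modes brings a barrier of 12.4 kcal/mol in free energy (low modes after Grimme, 1 atm) above the reactant at its lowest located minimum at ωB97M-V/def2-TZVP//B3LYP-D3(BJ)/def2-SVP in the gas phase. Going from electronic energy to free energy (low modes after Grimme, 1 atm) at B3LYP-D3(BJ)/def2-SVP in the gas phase moves the barrier, counted from the reactant at its lowest located minimum, by 0.9 kcal/mol, which counts as about the same. The standard state is the last choice here, and it appears in a barrier of 12.2 kcal/mol in free energy (harmonic, 1 M) above the reactant at its lowest located minimum at ωB97M-V/def2-TZVP//B3LYP-D3(BJ)/def2-SVP in the gas phase and in a barrier of 12.4 kcal/mol in free energy (low modes after Grimme, 1 M) above the reactant at its lowest located minimum at ωB97M-V/def2-TZVP//B3LYP-D3(BJ)/def2-SVP in the gas phase.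

The level of theory is the other thing that varies, always on the same geometries. The barrier in electronic energy above the reactant at its lowest located minimum in the gas phase, always with the saddle point and the minima on both sides as optimised at B3LYP-D3(BJ)/def2-SVP, comes to 14.5 kcal/mol at B3LYP-D3(BJ)/def2-SVP, 14.3 kcal/mol at B3LYP-D3(BJ)/6-31G(d), 14.4 kcal/mol at M06-2X/6-31G(d), 14.0 kcal/mol at ωB97X-D/def2-SVP and 13.3 kcal/mol at ωB97M-V/def2-TZVP. Set against the geometry's own level, in electronic energy in the gas phase, the change from B3LYP-D3(BJ)/def2-SVP to B3LYP-D3(BJ)/6-31G(d)//B3LYP-D3(BJ)/def2-SVP moves the barrier, counted from the reactant at its lowest located minimum, by 0.2 kcal/mol, which counts as about the same. Next, in electronic energy in the gas phase, the change from B3LYP-D3(BJ)/def2-SVP to M06-2X/6-31G(d)//B3LYP-D3(BJ)/def2-SVP moves the barrier, counted from the reactant at its lowest located minimum, by 0.1 kcal/mol, which counts as about the same. Finally, in electronic energy in the gas phase, the change from B3LYP-D3(BJ)/def2-SVP to ωB97X-D/def2-SVP//B3LYP-D3(BJ)/def2-SVP moves the barrier, counted from the reactant at its lowest located minimum, by 0.5 kcal/mol, which counts as about the same.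

What remains is where the step leads. The path closes with a reaction energy in electronic energy between the minima at the two ends of the path at B3LYP-D3(BJ)/def2-SVP in the gas phase that comes to -42.8 kcal/mol. The same two ends give a reaction energy in electronic energy between the minima at the two ends of the path at ωB97M-V/def2-TZVP//B3LYP-D3(BJ)/def2-SVP in the gas phase that comes to -43.2 kcal/mol. The two sides show a reaction energy in electronic energy between the separate, relaxed molecules of the two sides at ωB97M-V/def2-TZVP//B3LYP-D3(BJ)/def2-SVP in the gas phase that comes to -43.7 kcal/mol. The blind forecast of -30.0 kcal/mol for the reaction energy in electronic energy between the separate, relaxed molecules of the two sides at ωB97M-V/def2-TZVP//B3LYP-D3(BJ)/def2-SVP in the gas phase was 13.7 kcal/mol too high.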